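`N#Cc1cccc([C@H:1]2[CH2:7][CH:2]=[N:4]2)c1`

Which bonds have to be made and broken among C1, C2, N4 and C7 in `N#Cc1cccc([C@H:1]2[CH2:7][CH:2]=[N:4]2)c1>>N#Cc1cccc(/[CH:1]=[N:4]/[CH:2]=[CH2:7])c1`?

As drawn, from left to right, this step is a four-electron ring opening of a 1-azetine.

What does the reactant `N#Cc1cccc([C@H:1]2[CH2:7][CH:2]=[N:4]2)c1` hold? It is a four-membered ring of three carbons and one nitrogen. Its atoms run C1, C7, C2, N4 and back to C1, and the C2-N4 bond is the one double bond in the ring.

What sits at each of these atoms? C1 is the saturated ring carbon between N4 and C7. It bears one hydrogen and a benzene ring, and it is the one stereocentre of the reactant as drawn. The benzene ring carries a cyano group meta to C1. C7 is a methylene group with two hydrogens, C2 bears one hydrogen, and N4 bears nothing outside the ring. No atom carries a formal charge.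

Which bonds change, and how? The C7-C1 bond breaks, and the ring is open. The C7-C2 bond rises to a double bond. The N4-C1 bond rises to a double bond. The C2-N4 bond drops to a single bond. No bond forms between atoms that were unconnected in the reactant.

What is new in the product `[CH2:7]=[CH:2]/[N:4]=[CH:1]/c1cccc(C#N)c1`? It is an open chain, and the benzene ring is its one ring. C1 now bears its hydrogen, the benzene ring and a double bond to N4, drawn with the benzene ring and C2 trans across that bond. C7 is now a methylene end on C2. The product has no stereocentre.

Electronic energies in the gas phase, barriers from the reactant at its lowest located minimum; both levels on geometries from B3LYP-D3(BJ)/def2-SVP. +3.9 kcal/mol: by so much this step's barrier moves from B3LYP-D3(BJ)/def2-SVP, 26.6 kcal/mol, to ωB97M-V/def2-TZVP, 30.5 kcal/mol. Among the 328 steps of its class computed alike the median move is +3.7 kcal/mol; between +2.7 kcal/mol and +5.3 kcal/mol lie eight of ten: this step lies inside that span. The barrier at B3LYP-D3(BJ)/def2-SVP with the class's median added came within 1.6 kcal/mol of the barrier at ωB97M-V/def2-TZVP in eight of ten or more of these steps: allow for as much on a next step of the class. For this step too the sum came within the allowance: 30.3 kcal/mol, 0.2 kcal/mol from its barrier at ωB97M-V/def2-TZVP.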